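Two aldehydes go in: `C[CH:2]=O.C[CH:7](C)[CH:9]=O>>C[C:2](=O)[CH:7](C)C.O=[CH2:9]`. This step is classed by the bonds that change in it: a carbon-carbon bond forms, a carbon-hydrogen bond forms, a carbon-carbon bond breaks and a carbon-hydrogen bond breaks; the other members are steps that start from two molecules, taken from a public data set and computed anew, that share this pattern. For the class it counts which bonds change and which of them share an atom, nothing else in the molecules; no member has more than 10 non-hydrogen atoms.

C2-H2 and C7-C9 have to break, and C7-C2 and C9-H2 have to form. Acetaldehyde, `C[CH:2]=O`, brings C2, its carbonyl carbon, which carries a methyl group, a double-bonded oxygen and the aldehyde hydrogen H2. Isobutyraldehyde, `C[CH:7](C)[CH:9]=O`, brings two reacting carbons bonded to each other: C9, its carbonyl carbon, with a double-bonded oxygen and a hydrogen of its own, and C7, the neighbouring carbon, with two methyl groups and one hydrogen. The exchange runs between the two carbonyl carbons: H2 goes from C2 to C9, and C7 goes from C9 to C2. At the saddle point the reacting atoms C2, H2, C9 and C7 form a ring of four atoms. New on the product side are the bond C7-C2 in the ketone `C[C:2](=O)[CH:7](C)C`, where C2 now bears the methyl group, the oxygen and the isopropyl group built on C7, and the bond C9-H2 in formaldehyde, `[CH2:9]=O`, where C9 now bears two hydrogens beside its oxygen.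

In this class two molecules meet at the saddle point; level, geometries and harmonic frequencies: B3LYP-D3(BJ)/def2-SVP, gas phase; both barriers count from the separated molecules. No vibration is ever at rest; what all of them keep at absolute zero is the zero-point energy, and its change enters the barrier. A correction of -0.6 kcal/mol leads from this step's barrier of 71.3 kcal/mol in electronic energy to 70.7 kcal/mol with zero-point energy. 85 steps of the class are counted: their median correction is -1.5 kcal/mol, and four of five run from -2.5 kcal/mol to -0.6 kcal/mol; this step's correction lies at the upper end of that range. To estimate a further step of this class, take 1.5 kcal/mol off its electronic barrier and expect to be within 1.0 kcal/mol, as for at least four in five counted steps. The rule's answer for this step is 69.8 kcal/mol, the calculated barrier 70.7 kcal/mol; they part by 0.9 kcal/mol: inside the margin. On the same geometries the more reliable ωB97M-V/def2-TZVP gives this step an electronic barrier of 79.8 kcal/mol.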